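How does the carbon-nitrogen double bond of one molecule get into the carbon-carbon bond of the other, and how high is the climb?

The forecaster judged this to be a four-centre insertion at first sight. It reasoned that the double bond of one molecule would push into the central single bond of the other.

Let us look at the same structures, patiently. Here are the two molecules: partner A is `[H]/N=[CH:1]\[CH:9]=N/[H]`, which bears C1 and C9, and partner B is `C[N:8]=[C:2]=O`, which bears C2 and N8. In partner A, C1 and C9 are joined by a single bond, and each of them carries a doubly bonded nitrogen with one hydrogen on it. In partner B, C2 stands between N8 and an oxygen, with a double bond to each, and N8 carries the methyl group. Compare the two ends of the reaction and the changes are plain. Two bonds form, C2-C9 and N8-C1. One bond breaks, C9-C1. N8-C2 drops to a single bond. The methyl group stays on N8 and the oxygen stays on C2. So C1 and C9, once neighbours, now sit with N8 and C2 between them. Keep those four atoms in mind.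

From there the forecaster reasoned toward the height of the climb. It reasoned that a carbon-carbon single bond would have to stretch before the new bonds could begin. The forecaster reasoned that the groups on C1 and C9 would weaken that bond only slightly. The forecaster argued that the four-membered geometry would force poor orbital alignment. It concluded that the barrier should be that of a concerted exchange of carbon-carbon bonds. The rupture of the carbon-carbon bond should be the difficult event. For that reason the transition state would come late. The forecaster pictured the breaking bond stretched and the two new bonds shortened but short of their final lengths. It expected the C2-C9 contact to be shorter than the N8-C1 contact because the electrophilic carbon C2 should lead the attack. It guessed a length for each contact.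

Now we can turn to the calculation and take one thing at a time. Energies are given in electronic energy at B3LYP-D3(BJ)/def2-SVP in the gas phase, unless something else is named, and a barrier is counted from the separated molecules.

Start with the height of the climb. The calculation offers a barrier in electronic energy above the separated molecules at M06-2X/def2-TZVP//B3LYP-D3(BJ)/def2-SVP in the gas phase that comes to 72.8 kcal/mol. Beside it stands a barrier in electronic energy above the separated molecules at ωB97M-V/def2-TZVP//B3LYP-D3(BJ)/def2-SVP in the gas phase that comes to 72.0 kcal/mol. The number that the rest of this answer builds on is a barrier in electronic energy above the separated molecules at B3LYP-D3(BJ)/def2-SVP in the gas phase that comes to 68.5 kcal/mol. The blind forecast of 58.0 kcal/mol for the barrier in electronic energy above the separated molecules at B3LYP-D3(BJ)/def2-SVP in the gas phase came out 10.5 kcal/mol too low.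

Where does that energy go? The 54.8 kcal/mol of electronic energy to distort partner A, the 17.1 kcal/mol of electronic energy to distort partner B and the electronic interaction energy of -3.4 kcal/mol between them add up to the barrier of 68.5 kcal/mol in electronic energy above the separated molecules at B3LYP-D3(BJ)/def2-SVP in the gas phase.

The frontier orbitals are the next thing to look at. Partner A has the HOMO of partner A at -7.5 eV at B3LYP-D3(BJ)/def2-SVP and the LUMO of partner A at -2.2 eV at B3LYP-D3(BJ)/def2-SVP. Partner B has the HOMO of partner B at -7.6 eV at B3LYP-D3(BJ)/def2-SVP and the LUMO of partner B at 0.7 eV at B3LYP-D3(BJ)/def2-SVP. The gap from the HOMO of partner A to the LUMO of partner B at B3LYP-D3(BJ)/def2-SVP, 8.2 eV, is larger than the gap from the HOMO of partner B to the LUMO of partner A at B3LYP-D3(BJ)/def2-SVP, 5.4 eV.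

Now to the saddle point itself, bond by bond, with the two ends of the path as yardsticks. Take the new bond from C2 to C9. The calculation places C2-C9 at 1.52 Å at the product end of the path and C2-C9 at 2.19 Å at the transition state. The forecast of 2.05 Å for C2-C9 came out 0.14 Å too short, which counts as a hit.

The other forming bond runs from N8 to C1. Its two lengths are N8-C1 at 1.41 Å at the product end of the path and N8-C1 at 1.56 Å at the transition state. The forecast of 2.15 Å for N8-C1 came out 0.59 Å too long. The forecast that C2-C9 would be the shorter contact does not hold: at the transition state N8-C1 is the shorter.

The bond that breaks runs from C9-C1 at 1.50 Å at the reactant end of the path to C9-C1 at 1.70 Å at the transition state.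

After the lengths come the bond orders. The bond orders are of Wiberg's kind, in the IAO basis. The optimised structure has C2-C9 with a bond order of 0.19 at the transition state, N8-C1 with a bond order of 0.74 and C9-C1 with a bond order of 0.70. Beside these stands N8-C2 with a bond order of 1.51.

N8-C1 has covered 68% of the way to its product bond order, while C2-C9 has covered 20% of the way to its product bond order. C9-C1 has covered 31% of the way to its product bond order. At the transition state, N8-C1 is further along than C2-C9, and at the transition state, C9-C1 is less advanced than N8-C1. Along the path N8-C1 changes before C2-C9. The path runs in one stage. The three forming and breaking bonds have made 40% of their change in bond order on average at the transition state. The blind forecast that the transition state would be late does not hold: the saddle point is early.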